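`O=[C:1]=[CH:9]F.N#Cc1cccc([CH:4]=[O:7])c1`

The carbon C9 carries one fluorine and one hydrogen and is joined by a double bond to C1, which is joined by a second double bond to a terminal oxygen; this molecule is fluoroketene, `O=[C:1]=[CH:9]F`. C1 carries no hydrogen and no substituent of its own. The partner, `N#Cc1cccc([CH:4]=[O:7])c1`, is a benzaldehyde: the formyl carbon C4 carries one hydrogen and the benzene ring, and is joined by a double bond to O7. A cyano group stands on the same benzene ring, meta to the ring carbon that bears C4. The cyano group is therefore attached to a ring carbon and to none of the four reacting atoms. The fluorine, by contrast, stands directly on a reacting atom, and the benzene ring stands directly on another.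

In this step C9-C4 forms, C1-O7 forms, C9-C1 drops to a single bond and C4-O7 drops to a single bond. The product, `N#Cc1cccc([C@H:4]2[C@@H:9](F)[C:1](=O)[O:7]2)c1`, is a cyclic ester whose four-membered ring consists of three carbons and one oxygen. Its ring runs from C1 to C9, on to C4, on to O7 and back to C1. C1 is now the carbonyl carbon of the ester and keeps its double bond to the oxygen outside the ring, while O7, the former aldehyde oxygen, is the ring oxygen. The fluorine and its neighbouring hydrogen remain on C9, which stands between C1 and C4. The hydrogen and the cyanophenyl group remain on C4, which is bonded to O7, and the cyano group is still meta on the benzene ring, outside the new ring. C4 and C9 are neighbouring stereocentres in the product, each drawn with a defined configuration.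

This reaction's class has a card, which rests on 40 reactions of our own computing; each is, as drawn, a [2+2] cycloaddition of a ketene with a carbonyl compound to a beta-lactone, and has a path that joins its two ends; all of them pair a monosubstituted ketene with an aromatic aldehyde. Energies are electronic energies at ωB97M-V/def2-TZVP//B3LYP-D3(BJ)/def2-SVP in the gas phase; a barrier counts from the separated molecules. The card's barriers have a median of 19.0 kcal/mol; eight of ten lie between 12.4 kcal/mol and 24.0 kcal/mol. How far such an estimate carries, the members show: left out in turn and given the median of the others, they are missed by 3.7 kcal/mol on the mean; for 30% of them the estimate lies within two kcal/mol. For this reaction the estimate, the median of the other members, is 19.1 kcal/mol. The barrier from the calculation itself is 13.1 kcal/mol. This barrier lies inside the span in which eight of ten of the card's barriers lie. At 6.0 kcal/mol too high, the estimate's miss is larger than the card's mean error of 3.7 kcal/mol. At the saddle point, C9-C4: between 2.45 Å and 2.60 Å in eight of ten of the card's reactions, 2.55 Å by the card's estimate, 2.46 Å in the calculation; C1-O7: between 1.62 Å and 1.78 Å in eight of ten of the card's reactions, 1.70 Å by the card's estimate, 1.79 Å in the calculation. By how far its bonds have changed, this is an early transition state.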